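Question: which bonds does the step `CN(C)C(=O)[C@@]1(C)C[C@H:3]2[N:4]=[N:7][C@@H:8]1[CH:1]=[N:2]2>>CN(C)C(=O)[C@@]1(C)C[CH:3]=[N:2][CH:1]=[CH:8]1.[N:7]#[N:4]` break, and which bonds does it change?

C8 carries one hydrogen and is bonded to N7, C1 and a ring carbon that bears a methyl group and the dimethylamide group. C3 carries one hydrogen and is bonded to N4, N2 and a methylene group, which links it to that substituted carbon.

The step drawn here, read from left to right, is a retro-Diels-Alder loss of dinitrogen from the bicyclic adduct of an azine and an alkene.

The reactant `CN(C)C(=O)[C@@]1(C)C[C@@H:3]2[N:2]=[CH:1][C@H:8]1[N:7]=[N:4]2` has C3 and C8 as its bridgeheads and three bridges of two atoms each: N4 and N7 joined by a double bond, C1 and N2 joined by a double bond, and the methylene group with the substituted carbon. The product side holds two molecules. `[N:7]#[N:4]` is dinitrogen, made up of N4 and N7. `CN(C)C(=O)[C@]1(C)[CH:8]=[CH:1][N:2]=[CH:3]C1` is a six-membered ring of five carbons and one nitrogen, N2. C8-N7 breaks and N4-C3 breaks, and these two bonds are what tie the nitrogen pair to the rest of the reactant. No new bond joins atoms that were apart in the reactant. Among atoms that stay bonded, N7-N4 rises to a triple bond, C8-C1 rises to a double bond, C3-N2 rises to a double bond, and N2-C1 drops to a single bond.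

By reaction energy is meant the difference between the separate, relaxed molecules of the two sides; the comparison is of electronic energies in the gas phase; the geometries come from B3LYP-D3(BJ)/def2-SVP and stay the same at both levels.

At B3LYP/def2-SVP this step's reaction energy is -37.8 kcal/mol; at B3LYP-D3(BJ)/def2-SVP it is -32.6 kcal/mol; that is a shift of +5.2 kcal/mol.

In this class, with 538 steps counted, the same change of level shifts the reaction energy by +5.4 kcal/mol in the median, by +4.8 kcal/mol to +5.9 kcal/mol in eight of ten; this step, one of those counted, lies inside that span.

For a further step in this class, the reaction energy at B3LYP-D3(BJ)/def2-SVP is estimated as the one at B3LYP/def2-SVP plus 5.4 kcal/mol, usually to within 0.6 kcal/mol (how far that span reaches from its median); it is the shift's spread that the margin measures: how near either level comes to the true value is another matter.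

Applied to this step, the rule turns -37.8 kcal/mol into -32.4 kcal/mol (plus 5.4 kcal/mol); the value computed at B3LYP-D3(BJ)/def2-SVP is -32.6 kcal/mol; the two values lie 0.2 kcal/mol apart, inside the margin.

How often such an estimate holds was counted on some computed cases of the class; for further cases it may hold less often.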